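`COC(=O)C[NH+:8](CC(=O)OC)[BH3-:1].[CH2:2]=[O:5]>>COC(=O)C[N:8](CC(=O)OC)[BH2:1].[CH3:2][OH:5]`

`CCC[NH+:8](CCC)[BH3-:1].[CH2:2]=[O:5]>>CCC[N:8](CCC)[BH2:1].[CH3:2][OH:5]`

Taken from left to right as drawn, the one reaction is a transfer of two hydrogens from an amine borane to a carbonyl group and so is the other.

The single change between the two structures is the group on N8: the (methoxycarbonyl)methyl member has two (methoxycarbonyl)methyl groups there, the propyl member two propyl groups. The left-hand side of each reaction holds two molecules, an amine borane and formaldehyde. In the amine borane, N8 bears H8 and a formal positive charge and is bonded to B1, which bears H1, two further hydrogens and a formal negative charge. In formaldehyde, C2 and O5 are joined by a double bond. The right-hand side also holds two molecules: methanol, and a neutral boron-nitrogen compound in which N8 has no hydrogen and B1 has two. H8-O5 and H1-C2 are new bonds; H8-N8 and B1-H1 are lost. C2-O5 drops to a single bond. On each side the varied groups sit directly on N8, an atom whose bonds change. Each group is attached to N8 through a methylene carbon; the ester function of the (methoxycarbonyl)methyl group and the end of the propyl chain stand further off.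

For both members the reaction energy is taken between the separate, relaxed molecules of the two sides, right-hand side less left-hand side; reaction energies are ranked with their signs, the more negative being the lower, and not ranked at 1.0 kcal/mol or less apart; neither the kind of energy nor the medium changes: each number is an electronic reaction energy in the gas phase; at neither level is a structure relaxed again: reactants and products stand as optimised at B3LYP-D3(BJ)/def2-SVP.

The (methoxycarbonyl)methyl member has a reaction energy of -27.9 kcal/mol at M06-2X/def2-TZVP, the propyl member one of -26.8 kcal/mol, so that the (methoxycarbonyl)methyl member lies 1.1 kcal/mol lower.

At ωB97M-V/def2-TZVP, -25.5 kcal/mol is computed as the reaction energy of the (methoxycarbonyl)methyl member, -24.8 kcal/mol as that of the propyl member, 0.7 kcal/mol from each other: no lower member is named.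

Subtracting the (methoxycarbonyl)methyl member's reaction energy from the propyl member's gives the energy of a formal exchange: the propyl member's reaction forwards, the (methoxycarbonyl)methyl member's backwards.

As the level changes, the (methoxycarbonyl)methyl member's reaction energy shifts by +2.4 kcal/mol, the propyl member's by +2.0 kcal/mol: the difference goes from +1.1 kcal/mol to +0.7 kcal/mol, a change of 0.4 kcal/mol.

The count for this class covers 271 pairs built from 249 reactions: a pair's difference changes by a median of 0.1 kcal/mol, against 2.3 kcal/mol for a reaction energy alone, both as sizes; in eight pairs out of ten the change is 0.3 kcal/mol or less; a lower member is named at M06-2X/def2-TZVP in 196 pairs; at ωB97M-V/def2-TZVP that member stays lower in 191, gives way in none, and the call is too close in 5; that count includes this pair.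

Given a further pair from this class, the difference at ωB97M-V/def2-TZVP can be put equal to the one at M06-2X/def2-TZVP, a rule that is off by 0.3 kcal/mol or less eight times out of ten; the lower member stays the lower in 191 of 196 pairs that can be ranked; for a single reaction energy the median shift is 2.3 kcal/mol, two times the difference's 0.1 kcal/mol or more; what is measured is the change of level, not the error of either level.

Carried over unchanged, this pair's difference would be off by 0.4 kcal/mol, outside the 0.3 kcal/mol allowed; the (methoxycarbonyl)methyl member lies lower at M06-2X/def2-TZVP, while at ωB97M-V/def2-TZVP no lower member can be named.

How often such an estimate holds was counted on some computed cases of the class; for further cases it may hold less often.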